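Which of the bonds that form or break in this step has come furthest at the transition state? The reaction as drawn is `COC(=O)[C@:8]1([N+:4](=[O:3])[O-:6])CCCCC[CH2:2]1>>COC(=O)[C:8]1=[CH:2]CCCCC1.[N:4](=[O:3])[OH:6]`.

As drawn, from left to right, this step is a five-centre loss of nitrous acid from a nitroalkane.

The ring of the reactant has seven members. C8 carries the ester group and the nitro group, whose N4 bears a formal positive charge and whose O6 bears a formal negative charge. C2, the ring neighbour of C8, carries H2. As drawn, two bonds break, H2-C2 and C8-N4, and one forms, H2-O6, while C2-C8 rises to a double bond. Four questions stand open. How do the three bonds look at the saddle point? How far has each changed? Which atoms shift in charge? What does the climb cost?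

The reactant has H2-C2 measuring 1.10 Å at the reactant end of the path and C8-N4 measuring 1.55 Å. The optimised saddle point has lengths of 1.31 Å for H2-O6 and 1.33 Å for H2-C2 and 2.33 Å for C8-N4 at the transition state. It also has a single imaginary frequency of 1255i cm-1. In that mode, H2-O6 makes up 50% of the stretching of the three forming and breaking bonds in the imaginary mode, H2-C2 makes up 50% of the stretching of the three forming and breaking bonds in the imaginary mode, and C8-N4 makes up 0% of the stretching of the three forming and breaking bonds in the imaginary mode.

The bond orders are of Wiberg's kind, in the IAO basis and the charges are IAO charges, at B3LYP-D3(BJ)/def2-SVP. Consider the hydrogen in transit. H2-O6 stands at 52% of its change in bond order at the transition state, and H2-C2 stands at 53% of its change in bond order. At the transition state, H2-C2 and H2-O6 are about equally far along. Turning to the carbon-nitrogen bond, C8-N4 stands at 79% of its change in bond order at the transition state. At the transition state, C8-N4 is further along than H2-O6, and at the transition state, C8-N4 is further along than H2-C2. Taking the bond orders themselves, the bond order of C8-N4 at the transition state, 0.17, is smaller than that of H2-C2, 0.44. The carbon framework shows C2-C8 with a bond order of 1.38 at the transition state.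

Which atoms shift in charge? N4 has a charge of 0.55 e on N4 at the reactant end of the path and a charge of 0.28 e on N4 at the transition state. H2 has a charge of 0.16 e on H2 at the reactant end of the path and a charge of 0.28 e on H2 at the transition state.

Where does this saddle point lie between reactant and product? The saddle point is late, and on average the three forming and breaking bonds stand at 62% of their change in bond order at the transition state. The path runs in one stage, with a synchronicity of 0.86 at the transition state.

What remains is the energy. Unless something else is named, an energy here is an electronic energy at ωB97M-V/def2-TZVP on geometries from B3LYP-D3(BJ)/def2-SVP in the gas phase and a barrier is counted from the minimum at the reactant end of the path. The climb comes out as a barrier of 41.1 kcal/mol at ωB97M-V/def2-TZVP//B3LYP-D3(BJ)/def2-SVP in the gas phase, in electronic energy, above the minimum at the reactant end of the path. The step ends with a reaction energy of 2.1 kcal/mol at ωB97M-V/def2-TZVP//B3LYP-D3(BJ)/def2-SVP in the gas phase, in electronic energy, between the minima at the two ends of the path.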